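`O[C:9]1([OH:1])CN[C:4](=[O:3])[NH:6]1`

C9 carries two hydroxyl groups, one of them O1-H1, and it stands next to N6 in a ring of five atoms. C4, also bonded to N6, carries the carbonyl oxygen O3. The reaction as drawn is `O[C:9]1([OH:1])CN[C:4](=[O:3])[NH:6]1>>[H]/[N:6]=[C:4](/NC[C:9](O)=[O:1])[OH:3]`. Which bonds must change? O3-H1 forms, while O1-H1 and C9-N6 break. C9-O1 rises to a double bond, N6-C4 rises to a double bond, and C4-O3 drops to a single bond. At the transition state the reacting atoms form a ring of six atoms.

From the structures one would expect the second hydroxyl on C9 to push into the breaking C9-N6 bond. The forecaster reasoned that N6 would leave well only once its lone pair could flow into C4 and out onto O3. That flow should make O3 basic enough to pull H1 off O1. The forecaster expected C9-N6 to stretch first and the proton to move only then. The forecaster reasoned that O1-H1 would change before O3-H1, since O1-H1 would have to lengthen before any real O3-H1 bond could exist. With the proton delayed, the transition state should be late. The forecaster pictured a path in two stages: cleavage of the heavy-atom bond, then the proton relay. The forecaster guessed a figure for the barrier of such a cyclic cleavage.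

Now to the calculation. Unless something else is named, an energy here is an electronic energy at B3LYP-D3(BJ)/def2-SVP in the gas phase, and a barrier is counted from the minimum at the reactant end of the path. Bond orders are Wiberg bond orders in the IAO basis and charges are IAO charges.

Take O3-H1, O1-H1 and C9-N6: where do they stand at the first point worth checking? At 3% of the stretch of the path in which the bonds change the electronic energy at B3LYP-D3(BJ)/def2-SVP in the gas phase is 37.3 kcal/mol above the minimum at the reactant end of the path, with O3-H1 at 2.08 Å (bond order 0.03), O1-H1 at 0.97 Å (0.82), C9-N6 at 1.51 Å (0.89).

Where does the transition state lie? The transition state lies at 69% of the stretch of the path in which the bonds change. The blind forecast that the transition state would be late does not hold: the three forming and breaking bonds have made 42% of their change in bond order at the transition state, on average: by that measure (under 40% early, over 60% late) it is central; where it lies on the way, in per cent of the stretch, is another measure.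

And how high is that saddle point, on a second level and on the level of the geometry? The calculation gives a barrier of 60.6 kcal/mol in electronic energy above the minimum at the reactant end of the path at ωB97M-V/def2-TZVP//B3LYP-D3(BJ)/def2-SVP in the gas phase. Beside it stands a barrier of 58.8 kcal/mol in electronic energy above the minimum at the reactant end of the path at B3LYP-D3(BJ)/def2-SVP in the gas phase. The blind forecast of 33.0 kcal/mol for the barrier in electronic energy above the minimum at the reactant end of the path at B3LYP-D3(BJ)/def2-SVP in the gas phase came out 25.8 kcal/mol too low.

Does C9-N6 really move ahead of the proton, or do the three bonds move in step? Along the path C9-N6 changes before O3-H1, and along the path O1-H1 lags behind C9-N6. And what of the two bonds to H1, taken against each other? The blind forecast that O1-H1 would change before O3-H1 along the path stays open: the calculation does not settle it. Turning to the shape of the path, the forecast that the path would run in two stages does not hold: the path has a single stage.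

Past the transition state, what is left of C9-N6, and where does H1 stand between O1 and O3? At 76% of the stretch of the path in which the bonds change the electronic energy at B3LYP-D3(BJ)/def2-SVP in the gas phase is 58.2 kcal/mol above the minimum at the reactant end of the path, with O3-H1 at 1.44 Å (bond order 0.26), O1-H1 at 1.10 Å (0.57), C9-N6 at 2.31 Å (0.21). The point at 76% of that stretch is not the path's end: its energy stands 51.8 kcal/mol above the minimum at the product end of the path. The calculation finds a reaction energy in electronic energy between the minima at the two ends of the path at B3LYP-D3(BJ)/def2-SVP in the gas phase that comes to 6.4 kcal/mol.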